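Bonds first: in `c1coc([C:1](/[CH:9]=[CH:4]\[CH:3]=[CH2:8])=[O:2])c1>>c1coc([C:1]2=[CH:9][CH:4]=[CH:3][CH2:8][O:2]2)c1` one bond has to be made, C8-O2, and no bond has to be broken outright. As drawn, from left to right, this step is a 6 pi electrocyclic ring closure.

The reactant is an open-chain ketone. C1 is the carbonyl carbon, double-bonded to O2, and it carries two carbon groups: a furan ring on one side and a diene chain on the other. The chain runs from C1 through C9, C4 and C3 to C8. C9-C4 and C8-C3 are its two double bonds, and C3-C4 is the single bond between them. C1 and C3 stand on the same side of the C9-C4 double bond, as drawn. With the carbonyl group counted in, the reactant has three double bonds in a row along O2, C1, C9, C4, C3 and C8, and these six atoms are the whole of the change.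

The product is a ring of six atoms, O2, C1, C9, C4, C3 and C8, with oxygen as its one heteroatom. C8-O2 is the new bond, and it joins the end of the chain to the carbonyl oxygen. C1-O2 drops to a single bond. C4-C9 drops to a single bond, and so does C8-C3. C9-C1 rises to a double bond, and C3-C4 rises to a double bond. The three double bonds of the reactant have become two double bonds and one new single bond.

Now for what each of these atoms carries. C8 is a methylene end, with two hydrogens on it in both structures, and in the product it is a saturated carbon bonded to O2 and C3. C3, C4 and C9 each bear one hydrogen and no other group. O2 bears nothing beyond its bonds to C1 and, in the product, to C8. The one substituent on the chain is the furan ring on C1, attached through the ring carbon next to the furan oxygen. It stays on C1 in the product, where C1 stands between O2 and C9, and the furan ring itself is drawn the same on both sides.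

Counted from the minimum at the reactant end of the path, the energies are electronic, at B3LYP-D3(BJ)/def2-SVP in the gas phase; how far a bond has come is measured by the share made of its change in Wiberg bond order from end to end of the path. 17.0 kcal/mol up to the saddle point, -4.2 kcal/mol from end to end of the path. The saddle point has C8-O2 at 1.97 Å (bond order 0.38). The forming bond has come 38% of its way at the saddle point; the 174 steps of its class computed alike show a median of 40%, eight of ten between 37% and 41%: this step lies at the lower edge of that span. Halved at the median of their reaction energies, -22.7 kcal/mol, these steps show a median of 41% at the saddle points of the more downhill half and of 39% in the other half: in this class the two halves do not part clearly; this step is of the less downhill half. Its class beside two others computed alike, in the order of their median reaction energies; each gives that median and the median of how far the bonds have come at the saddle points: 158 steps of the kind a 1,3-dipolar cycloaddition of an azimine to an alkyne: -51.5 kcal/mol, 30%; this step's own class, 174 steps: -22.7 kcal/mol, 40%; 210 steps of the kind a Diels-Alder reaction of an azine with an alkene: -7.0 kcal/mol, 42%. At the more reliable ωB97M-V/def2-TZVP the median reaction energy for the Diels-Alder reaction of an azine with an alkene would be about -13 kcal/mol in place of -7.0 kcal/mol.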